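`N#Cc1cccc([C@:9]2(C(F)(F)F)[CH2:6][C:8](=O)[O:7]2)c1`

Let us start with what sits on the board. C9 bears an aryl ring with a cyano group at the meta position, and it also bears a trifluoromethyl group. C9 stands in a four-membered ring with O7, C8 and C6. C6 is a methylene, and C8 is the carbonyl carbon of the ring's ester group.

We write the step out: `N#Cc1cccc([C@:9]2(C(F)(F)F)[CH2:6][C:8](=O)[O:7]2)c1>>N#Cc1cccc([C:9](C(F)(F)F)=[CH2:6])c1.O=[C:8]=[O:7]`.

The step drawn here, read from left to right, is a loss of carbon dioxide from a beta-lactone ([2+2] cycloreversion to an alkene).

Reading across, C6-C8 and C9-O7 break, C6-C9 rises to a double bond and O7-C8 rises to a double bond.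

How high should the pass be from these structures alone? The forecaster reasoned that C9-O7 would stretch first and leave cationic character on C9. It thought the aryl ring could stabilize that charge. The forecaster argued that the meta cyano group would withdraw electrons and offer no help. It reasoned that the trifluoromethyl group would strongly destabilize positive charge at C9. The forecaster concluded that the saddle point should stay tight and the barrier should be raised by these groups. For the far end of the step, a downhill electronic energy change was expected. The forecaster reasoned that the alkene would be conjugated with the ring and that carbon dioxide would be very stable.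

What follows is electronic energy at ωB97M-V/def2-TZVP on geometries from B3LYP-D3(BJ)/def2-SVP in the gas phase wherever nothing else is named, with each barrier counted from the reactant at its lowest located minimum.

For the bare electronic energy, the calculation gives a 47.4 kcal/mol barrier in electronic energy above the reactant at its lowest located minimum at ωB97M-V/def2-TZVP//B3LYP-D3(BJ)/def2-SVP in the gas phase.

On the height of this pass, the blind forecast of 42.0 kcal/mol for the barrier in electronic energy above the reactant at its lowest located minimum at ωB97M-V/def2-TZVP//B3LYP-D3(BJ)/def2-SVP in the gas phase was 5.4 kcal/mol too low.

Now we walk through the kinds of energy. With zero-point energy included, we write a 45.2 kcal/mol barrier in electronic energy with zero-point energy above the reactant at its lowest located minimum at ωB97M-V/def2-TZVP//B3LYP-D3(BJ)/def2-SVP in the gas phase. The next entry on the board is a 45.5 kcal/mol barrier in enthalpy above the reactant at its lowest located minimum at ωB97M-V/def2-TZVP//B3LYP-D3(BJ)/def2-SVP in the gas phase. Then comes a 44.8 kcal/mol barrier in free energy (harmonic, 1 atm) above the reactant at its lowest located minimum at ωB97M-V/def2-TZVP//B3LYP-D3(BJ)/def2-SVP in the gas phase.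

The standard state of a dissolved species is the reference concentration at which its free energy is quoted, and every species is counted at that same concentration.

On that footing, we note a 44.8 kcal/mol barrier in free energy (harmonic, 1 M) above the reactant at its lowest located minimum at ωB97M-V/def2-TZVP//B3LYP-D3(BJ)/def2-SVP in the gas phase.

Next we freeze the structures and change the method. Keeping the structures of the saddle point and of the minima on both sides as B3LYP-D3(BJ)/def2-SVP gave them, the barrier in electronic energy above the reactant at its lowest located minimum in the gas phase is 39.7 kcal/mol at B3LYP-D3(BJ)/def2-SVP, 36.6 kcal/mol at B3LYP-D3(BJ)/def2-TZVP, 47.9 kcal/mol at M06-2X/def2-TZVP, 46.4 kcal/mol at ωB97X-D/def2-TZVP and 47.4 kcal/mol at ωB97M-V/def2-TZVP.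

Let us take two of those changes one at a time. Going from B3LYP-D3(BJ)/def2-SVP to B3LYP-D3(BJ)/def2-TZVP//B3LYP-D3(BJ)/def2-SVP, in electronic energy in the gas phase, lowers the barrier, counted from the reactant at its lowest located minimum, by 3.1 kcal/mol. Going from B3LYP-D3(BJ)/def2-SVP to M06-2X/def2-TZVP//B3LYP-D3(BJ)/def2-SVP, in electronic energy in the gas phase, raises the barrier, counted from the reactant at its lowest located minimum, by 8.2 kcal/mol.

The continuum models come last. Going from the gas phase to the SMD (solvation model based on density) continuum model of acetonitrile at B3LYP-D3(BJ)/def2-SVP, in electronic energy, lowers the barrier, counted from the reactant at its lowest located minimum, by 3.3 kcal/mol. Going from the gas phase to the SMD (solvation model based on density) continuum model of toluene at B3LYP-D3(BJ)/def2-SVP, in electronic energy, lowers the barrier, counted from the reactant at its lowest located minimum, by 1.5 kcal/mol.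

Where does the step lead? The path closes with a reaction energy of -12.4 kcal/mol in electronic energy between the minima at the two ends of the path at ωB97M-V/def2-TZVP//B3LYP-D3(BJ)/def2-SVP in the gas phase. The separated products give a reaction energy of -9.7 kcal/mol in electronic energy between the separate, relaxed molecules of the two sides at ωB97M-V/def2-TZVP//B3LYP-D3(BJ)/def2-SVP in the gas phase.

The blind forecast of -11.0 kcal/mol for the reaction energy in electronic energy between the separate, relaxed molecules of the two sides at ωB97M-V/def2-TZVP//B3LYP-D3(BJ)/def2-SVP in the gas phase was 1.3 kcal/mol too low, which counts as a hit.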